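Let us put the two pictures on the board and go through what the forecaster thought on seeing them. The reactant is `C/[C:8](=[N:3]/O)[C:6](=O)[C:5](C)(C)[NH2:9]`, and the products are `C[C:5](C)=[NH:9]` and `C[C:8]([NH:3]O)=[C:6]=O`.

We read the drawn structures ourselves before going on. In the reactant, C5 carries two methyl groups and the amine nitrogen N9, and it is bonded to the carbonyl carbon C6. C6 is bonded to C8, and C8 is doubly bonded to N3, which carries a hydroxyl group. H9 sits on N9. Set against the products, C5-C6 breaks, N9-H9 breaks, and N3-H9 forms. C5-N9 rises to a double bond, C6-C8 rises to a double bond, and C8-N3 drops to a single bond. Counting round, H9, N9, C5, C6, C8 and N3 make a ring of six atoms at the transition state.

Now the reasoning from the structures alone. The forecaster pictured a fragmentation of the retro-ene kind, with the hydrogen shift and the carbon-carbon cleavage expected to go through one cyclic array. The forecaster reasoned that the two methyl groups on C5 should help by stabilising the developing imine carbon. It reasoned that the oxime nitrogen should be a reasonable place for the hydrogen to go. The forecaster judged that breaking a carbon-carbon single bond and making a cumulated ketene out of a carbonyl group would be costly, and that the helping effects would not change the barrier of such a fragmentation dramatically. The forecaster thought that the two fragments would be less stable than the reactant, and that this should push the transition state toward the product side. The forecaster concluded that the transition state would be late, and that H9 would sit closer to N3 than to N9.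

Next we look at the geometry of the saddle point itself. The calculation gives 1.41 Å for N3-H9 and 1.19 Å for N9-H9 and 2.59 Å for C5-C6 at the transition state. On the two bonds to H9: N3-H9 at the transition state, 1.41 Å, is longer than N9-H9, 1.19 Å.

Lengths alone do not tell us each bond's share of its change, so we need bond orders. Here charges are IAO charges and bond orders are Wiberg bond orders in the IAO basis, at B3LYP-D3(BJ)/def2-SVP on the data set's geometries. For the carbon-carbon bond the calculation gives a bond order of 0.15 for C5-C6 at the transition state, and C5-C6 has made 83% of its change in bond order. For the hydrogen, N3-H9 has made 37% of its change in bond order, and N9-H9 has made 38% of its change in bond order. Setting the cleavage beside the hydrogen's two bonds: at the transition state, C5-C6 is further along than N3-H9, and C5-C6 is further along than N9-H9 at the transition state. The bonds of the ring that change order without forming or breaking show a bond order of 1.49 for C5-N9 at the transition state, a bond order of 1.41 for C6-C8 and a bond order of 1.27 for C8-N3. Over the whole event, on average the three forming and breaking bonds stand at 53% of their change in bond order.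

What remains is how high the saddle point stands. For the energies, the level is B3LYP-D3/TZVP in the gas phase and the energies are given in electronic energy, unless something else is named; a barrier is counted from the reactant as the data set optimised it on its own. Bond orders and charges are ours, at B3LYP-D3(BJ)/def2-SVP on the geometries of the RGD1 data set; the energies are that set's own, at B3LYP-D3/TZVP; the set assigned the saddle point to this reaction with a trained classifier, and it reports no path followed from it at a DFT level. The calculation gives a 47.2 kcal/mol barrier in electronic energy at B3LYP-D3/TZVP in the gas phase (above the reactant as the data set optimised it on its own). Between the two sides it gives a 30.3 kcal/mol reaction energy in electronic energy at B3LYP-D3/TZVP in the gas phase (between the molecules of the two sides, each as the data set optimised it on its own). For the way back, imine plus ketene, it gives a 16.9 kcal/mol reverse barrier in electronic energy at B3LYP-D3/TZVP in the gas phase (above the separate products, each as the data set optimised it on its own).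

Now we go down the items one by one. On the height: the blind forecast of 40.0 kcal/mol for the barrier in electronic energy at B3LYP-D3/TZVP in the gas phase (above the reactant as the data set optimised it on its own) lies 7.2 kcal/mol under the calculated value. On the forming bond to the hydrogen: the blind forecast of 1.18 Å for N3-H9 at the transition state is 0.23 Å shorter than the calculated value. On the breaking one: the forecast of 1.42 Å for N9-H9 is 0.23 Å longer than the calculated value. On where the saddle point stands between the two sides: the blind forecast that the transition state would be late does not hold: the saddle point is central.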